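`CN1CC=C(c2cn(-c3ccc(F)cc3)c3cc[c:4]([Br:1])cc23)CC1.[Cu:3]<-1([N:2]2C(=O)CCC2)<-[n]2ccccc2-c2cccc[n]12`

The groups around Cu3 open this case, a step that joins a bromoindole to a copper complex of bipyridine and pyrrolidinone: `CN1CC=C(c2cn(-c3ccc(F)cc3)c3cc[c:4]([Br:1])cc23)CC1.[Cu:3]<-1([N:2]2C(=O)CCC2)<-[n]2ccccc2-c2cccc[n]12>>[Cu:3]<-1([N:2]2C(=O)CCC2)([c:4]2cc3c(C4CCN(CC=4)C)cn(-c4ccc(F)cc4)c3cc2)(<-[n]2ccccc2-c2[n]1cccc2)[Br:1]`. The ligands of Cu3 at the start include bipyridine and a deprotonated pyrrolidinone. An arrow in the drawing is a bond whose two electrons come from the ligand. Both ring nitrogens of the bipyridine hold Cu3 in that way, and the pair of pyridine rings is joined by a carbon-carbon bond. N2 carries Cu3 by an ordinary single bond, and it sits in a five-membered lactam ring beside the carbonyl carbon. Both energies and geometries are those of OrbMol v2, a neural network potential. The other partner is an indole. Its ring nitrogen carries a phenyl ring with fluorine on the carbon opposite the attachment. Its five-membered ring carries a six-membered ring with one carbon-carbon double bond and a methyl group on its nitrogen. Br1 sits on C4, in the six-membered ring of the indole. The step is the cleavage of an aryl-halogen bond at a neutral copper complex, an oxidative addition. as drawn, Cu3-C4 and Cu3-Br1 form, and C4-Br1 breaks. The finish form thus drawn has Cu3 carrying the bipyridine, N2, C4 and Br1 together, while the fluorophenyl group and the methylated ring pass through the step untouched.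

The drawing leaves several matters open. Do the partners lie apart or together at the outset? Does the bromide already sit on Cu3 before the step begins? How far does C4-Br1 stretch at the top, and how does the shape around Cu3 change on the way to the finish? Which spin state was followed, and what does the whole step cost?

At the start the two drawn molecules lie together as one complex. At the start the aryl halide lies beside the complex and is not bound to Cu3, so the barrier holds its whole approach. At the top C4-Br1 measures 2.27 Å; it is 1.90 Å at the outset and 2.95 Å at the finish. For the new bonds, the walk continues at Cu3. At the top Cu3-C4 is 2.02 Å, at the finish 1.90 Å. Cu3-Br1 passes from 2.36 Å at the top to 2.31 Å at the finish. At the top Cu3-N2 is 1.97 Å, at the finish 1.88 Å. The angle C4-Cu3-Br1 goes from 62° at the top to 88° at the finish, and at the top the angle N2-Cu3-C4 is 94°, at the finish 84°. OrbMol v2 aims to copy ωB97M-V/def2-TZVPD, and a small network trained at that level on similar steps corrected the electronic energies. All three points were computed with paired spins, as a singlet. Numbers mean gas-phase electronic energy, counted from the starting form. The step carries an activation barrier of 35.3 kcal/mol. The barrier counts from one arrangement and conformer of the partners, and a lower one may exist. The step ends 28.3 kcal/mol above its start, which leaves 7.0 kcal/mol for the reverse step. Copper holds one nitrogen of the chelating ligand only loosely at the end of this step.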